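The bonds to watch sit in this step, an iron hydride pincer complex meeting a pyrrolyl ketone: `CC[C:2](c1cc(-c2ccc(Cl)cc2)[nH]c1C)=[O:6].[FeH2:5]<-1<-2(<-[C-]#[O+])<-[NH:3](CC[P:7]2(C)C)CC[P]1(C)C>>CC[C@H:2](c1cc(-c2ccc(Cl)cc2)[nH]c1C)[O-:6].[FeH+:5]<-1<-2(<-[P](C)(C)CC[NH:3]1CC[P:7]2(C)C)<-[C-]#[O+]`. In the drawing C2-H5a forms, and Fe5-H5a breaks. The step is the shift of a hydride from a pincer complex of iron to a carbonyl group, as far as the ion pair. In the starting complex Fe5 bears carbon monoxide and an amine pincer with two dimethylphosphino arms. The metal also holds H5a and H5b, and N3 holds H3. At the start the two drawn molecules lie together as a single complex. A neural network potential named OrbMol v2 yielded both energies and geometries. The ketone carbon C2 carries an ethyl group and a pyrrole ring, and that ring bears a methyl group and a chlorophenyl group.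

The forecaster had the structures, the type of step, the method and a remark on the start, and no number. The forecaster reasoned that the two opposed hydrides on the metal each weakened the other's bond, leaving Fe5-H5a very hydridic, with carbon monoxide the only real acceptor pulling against that. It saw the small methyl groups on phosphorus adding electron donation and leaving the approach to the metal open, and it took H3, beside the departing hydride, as the main stabiliser of the growing charge on O6 through a hydrogen bond. The ketone struck it as a poor acceptor, with the pyrrole pushing electron density into the carbonyl, the ring methyl adding crowding and donation, and the ethyl group adding a little hindrance, and this was judged to offset much of the hydride's advantage. It pictured the end as a charge-separated pair with nothing around it, an alkoxide that had lost its link with the ring and was held only by the hydrogen bond to H3 and by attraction to the cationic metal. That made the step moderately uphill and the barrier moderate in its view. With an uphill step, it placed the saddle point somewhat late, with H5a well on its way to C2 and Fe5-H5a clearly stretched.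

Now the calculation, atom by atom. C2-H5a is 1.60 Å at the saddle, and Fe5-H5a is 1.64 Å at the transition state. On C2-H5a in the transition structure the forecaster offered 1.55 Å, which is 0.05 Å too short. The forecast of 1.75 Å for Fe5-H5a at the saddle ended up 0.11 Å too long. At the transition state O6···H3 stands at 1.77 Å, and N3-H3 is 1.03 Å at the saddle. O6-C2 is 1.26 Å at the transition state. At the saddle point Fe5-H5b measures 1.55 Å. Fe5-N3 is 2.07 Å at the saddle, and Fe5-P7 measures 2.19 Å in the transition state. Bond lengths at the start and the end are left out, as too few were checked. All three points were computed with paired spins, as a singlet. OrbMol v2 imitates ωB97M-V/def2-TZVPD, and a small network trained at this level on like steps corrected its electronic energies. Now the energies. Counting starts at the starting form, with gas-phase electronic energy. The hydride crosses an 8.8 kcal/mol barrier. The barrier is counted from a single conformer and arrangement of the partners, and a lower one is not ruled out. The guess of 13.0 kcal/mol for the barrier was 4.2 kcal/mol too high. The step ends 6.0 kcal/mol above its start, and the pair faces a barrier that comes to 2.8 kcal/mol for the way back. The forecast of 7.0 kcal/mol for end minus start lay 1.0 kcal/mol too high. One barrier of the step, forward or back, is near the error of the method. Zero-point energy is missing from the electronic energies, and a hydrogen moves in this step.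

The drawn end has C2 carrying the former H5a, O6, the ethyl group and the pyrrole ring. At the end H3 is still on N3 and holds O6, and the two ions lie together as a pair. At the end H5a still bridges to Fe5, a contact that is not drawn.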